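Task: follow the reaction `C[N+:5](=[CH2:1])[N-:4]C(=O)C(F)(F)F.CO[CH:2]=[CH2:3]>>CO[C@H:2]1[CH2:1][N:5](C)[N:4](C(=O)C(F)(F)F)[CH2:3]1` along its path from the reactant end to the product end, and state where its transition state lies and how high it stands.

The bonds to be made are C1-C2 and N4-C3. Two drawn double bonds are given up: C1-N5 drops to a single bond, and C2-C3 drops to a single bond. One reactant holds a chain of three atoms, C1, N5 and N4. C1 is a methylene end doubly bonded to N5. N5 bears a methyl group and a formal positive charge. N4 bears a formal negative charge and a carbonyl group, which in turn carries the trifluoromethyl group. The other reactant has C2 and C3 as its two alkene carbons: C2 carries the methoxy group, and C3 is a methylene end. N5 and N4 stay bonded to each other, so C2 comes to stand between C1 and C3 in the new ring. The drawn product is a neutral five-membered ring with two adjacent nitrogen atoms.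

The step drawn here, read from left to right, is a 1,3-dipolar cycloaddition of an azomethine imine to an alkene.

The path has a single stage. The transition state on this path is endo. Here the level is B3LYP-D3(BJ)/def2-SVP in the gas phase, energies are told in electronic energy and a barrier is measured from the complex of the two partners, save where something else is named. Charges are IAO charges and bond orders are Wiberg bond orders in the IAO basis.

The pairs to watch in the calculation are C1 with C2 and N4 with C3: at 24% of the stretch of the path in which the bonds change, the electronic energy at B3LYP-D3(BJ)/def2-SVP in the gas phase is 12.3 kcal/mol above the complex of the two partners, with C1-C2 at 2.44 Å (bond order 0.14), N4-C3 at 2.45 Å (0.11).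

Where does the transition state lie? The transition state is reached at 47% of the stretch of the path in which the bonds change. How high is the climb to it? The calculated climb comes out as a barrier of 16.7 kcal/mol above the complex of the two partners, in electronic energy at B3LYP-D3(BJ)/def2-SVP in the gas phase, beside a barrier of 20.6 kcal/mol above the complex of the two partners, in electronic energy at ωB97M-V/def2-TZVP//B3LYP-D3(BJ)/def2-SVP in the gas phase. How far have the forming bonds come at that point? At the transition state the two forming bonds stand, on average, at 36% of their change in bond order; under 40% counts as early and over 60% as late, so it is early; the per cent of the stretch measures something else, the place on the way.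

The same two pairs stay in view, C1 with C2 and N4 with C3: at 50% of the stretch of the path in which the bonds change, the electronic energy at B3LYP-D3(BJ)/def2-SVP in the gas phase is 16.5 kcal/mol above the complex of the two partners, with C1-C2 at 2.05 Å (bond order 0.47), N4-C3 at 2.22 Å (0.34).

The point at 50% of that stretch is not the path's end: its energy stands 49.4 kcal/mol above the minimum at the product end of the path. In the calculation the step as a whole carries a -32.9 kcal/mol reaction energy between the minima at the two ends of the path, in electronic energy at B3LYP-D3(BJ)/def2-SVP in the gas phase.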